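`C[CH2:8][CH2:6][C:9](=O)N(N)O`

The chain on the left of the arrow has four carbons and ends in the carbonyl carbon C9, which bears a doubly bonded oxygen and a nitrogen, and that nitrogen carries an amino group and a hydroxyl group: `C[CH2:8][CH2:6][C:9](=O)N(N)O>>C[CH:8]=[CH2:6].NN(O)[CH:9]=O`. What changes in this step is this: a carbon-hydrogen bond forms, a carbon-carbon bond breaks, a carbon-hydrogen bond breaks and a carbon-carbon single bond becomes a double bond; the class of this step holds steps that start from one molecule, taken from two public data sets and computed anew, that share one pattern of such changes with it. The class takes in which changing bonds share an atom and leaves out all else in a structure; in size the members go up to 10 non-hydrogen atoms. C6 is a methylene carbon that links C9 to C8. C8 is a second methylene carbon, and it carries the methyl end of the chain, H8 and one further hydrogen. C8 and C9 have no bond between them in the reactant, and H8 sits on C8, two bonds away from C6-C9's far end at C9 by way of C6. Four atoms take part in the change: C9, C6, C8 and H8. The bond C6-C9 breaks, which cuts the chain between the carbonyl carbon and its methylene neighbour. The bond C8-H8 breaks as well, and the new bond C9-H8 forms. C6-C8, a single bond in the reactant, rises to a double bond. At the saddle point these reacting atoms form a ring of four atoms. One molecule gives two: in propene, C6 bears two hydrogens and C8 bears the methyl group and one hydrogen; in the second product, C9 bears the former H8 beside its oxygen and its nitrogen. The two barriers are taken from the minimum at the reactant end of the path; one level serves throughout, B3LYP-D3(BJ)/def2-SVP, for geometries and harmonic frequencies too; free energies are for an ideal gas at 1 atm, 298.15 K; in this class one molecule passes through the saddle point. To the electronic barrier are added the changes in zero-point energy and thermal enthalpy and the entropy term, which is minus the temperature times the change in entropy. -3.1 kcal/mol: that is the correction of this step, whose barrier is 92.6 kcal/mol in electronic energy and 89.5 kcal/mol in free energy. Four in five of 270 counted steps of the class show a correction from -6.1 kcal/mol to -2.0 kcal/mol, median -3.1 kcal/mol; this step's correction lies inside that range. A margin of 3.0 kcal/mol around the electronic barrier less 3.1 kcal/mol took in at least four in five of these steps: keep it for a further step. Checked on this step itself: 89.5 kcal/mol from the rule, 89.5 kcal/mol from the calculation, a distance of 0.0 kcal/mol, inside the margin.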